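In `N#C[c:4]1[cH:1][cH:3]o[cH:2]1` a five-membered ring holds one oxygen flanked by C2 and C3, and the cyano group stands on C4, next to C2. In `CC(=O)/[CH:7]=[CH:5]/Cl` the double bond C7-C5 carries an acetyl group on C7 and a chlorine on C5. The product `CC(=O)[C@@H:7]1[C@@H:5](Cl)[C@H:2]2O[C@@H:3]1[CH:1]=[C:4]2C#N` is an oxygen-bridged bicycle. C3-C7 forms and C2-C5 forms, while C7-C5, C1-C3 and C2-C4 drop to single bonds and C1-C4 rises to a double bond that keeps the cyano group. The reacting atoms close a ring of six at the endo transition state, where the carbonyl of the acetyl group is s-cis to the double bond C7-C5.

The forecaster reasoned that the diene would be reluctant, since it gives up the delocalisation of its ring on addition. It thought that the cyano group would make the diene poorer in electrons, which should work against a partner that is itself poor in electrons. The acetyl group was expected to help somewhat. For the reaction energy the forecaster argued that the lost delocalisation should offset the gain from turning two pi bonds into two sigma bonds.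

For the energies a convention is needed: energies are given in electronic energy at ωB97M-V/def2-TZVP//B3LYP-D3(BJ)/def2-SVP in the gas phase, unless something else is named, and a barrier is counted from the separated molecules. For this saddle point the calculation gives a 21.2 kcal/mol barrier in electronic energy above the separated molecules at ωB97M-V/def2-TZVP//B3LYP-D3(BJ)/def2-SVP in the gas phase. The blind forecast of 24.0 kcal/mol for the barrier in electronic energy above the separated molecules at ωB97M-V/def2-TZVP//B3LYP-D3(BJ)/def2-SVP in the gas phase lies 2.8 kcal/mol over the calculated value. The product side comes out with a -13.5 kcal/mol reaction energy in electronic energy between the separate, relaxed molecules of the two sides at ωB97M-V/def2-TZVP//B3LYP-D3(BJ)/def2-SVP in the gas phase. On that quantity, the blind forecast of -8.0 kcal/mol for the reaction energy in electronic energy between the separate, relaxed molecules of the two sides at ωB97M-V/def2-TZVP//B3LYP-D3(BJ)/def2-SVP in the gas phase lies 5.5 kcal/mol over the calculated value.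

The starting point of the count can be changed. The two partners also form a complex, and the same saddle point then has a 25.9 kcal/mol barrier in electronic energy above the complex of the two partners at ωB97M-V/def2-TZVP//B3LYP-D3(BJ)/def2-SVP in the gas phase. At the level of the geometry, counted from the complex of the two partners the barrier in electronic energy at B3LYP-D3(BJ)/def2-SVP in the gas phase is 6.7 kcal/mol higher than counted from the separated molecules. Keep basis-set superposition in mind: with a double-zeta basis, partners that sit close use each other's basis functions, so the complex and the saddle point both come out a few kcal/mol too low relative to the separated molecules.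

Next comes the level of theory, on unchanged geometries: with the saddle point and the minima on both sides kept as optimised at B3LYP-D3(BJ)/def2-SVP, the barrier in electronic energy above the separated molecules in the gas phase comes to 16.3 kcal/mol at B3LYP-D3(BJ)/def2-SVP, 18.0 kcal/mol at M06-2X/6-31G(d), 13.3 kcal/mol at PBE0-D3(BJ)/def2-SVP, 19.9 kcal/mol at ωB97X-D/def2-SVP and 21.2 kcal/mol at ωB97M-V/def2-TZVP. Taken one at a time, set against B3LYP-D3(BJ)/def2-SVP, M06-2X/6-31G(d)//B3LYP-D3(BJ)/def2-SVP raises the barrier, counted from the separated molecules, by 1.7 kcal/mol, both in electronic energy in the gas phase. In the second case, set against B3LYP-D3(BJ)/def2-SVP, PBE0-D3(BJ)/def2-SVP//B3LYP-D3(BJ)/def2-SVP lowers the barrier, counted from the separated molecules, by 3.0 kcal/mol, both in electronic energy in the gas phase. In the third, set against B3LYP-D3(BJ)/def2-SVP, ωB97X-D/def2-SVP//B3LYP-D3(BJ)/def2-SVP raises the barrier, counted from the separated molecules, by 3.6 kcal/mol, both in electronic energy in the gas phase.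

The medium comes at the end. For toluene, going from the gas phase to a conductor-like polarizable continuum model of toluene at B3LYP-D3(BJ)/def2-SVP, in electronic energy, moves the barrier, counted from the separated molecules, by 0.4 kcal/mol, which counts as about the same, and going from the gas phase to the SMD (solvation model based on density) continuum model of toluene at B3LYP-D3(BJ)/def2-SVP, in electronic energy, moves the barrier, counted from the separated molecules, by 0.1 kcal/mol, which counts as about the same. For acetonitrile, going from the gas phase to a conductor-like polarizable continuum model of acetonitrile at B3LYP-D3(BJ)/def2-SVP, in electronic energy, moves the barrier, counted from the separated molecules, by 1.0 kcal/mol, which counts as about the same. With the other model of the same solvent, going from the gas phase to the SMD (solvation model based on density) continuum model of acetonitrile at B3LYP-D3(BJ)/def2-SVP, in electronic energy, lowers the barrier, counted from the separated molecules, by 1.6 kcal/mol.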